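Which bonds does the step `CC[S:8]([CH2:5][CH3:4])=[N:9]C(=O)CC#N>>[CH2:4]=[CH2:5].CC[S:8][NH:9]C(=O)CC#N` make and break, and how far can its computed outcome be carried to a further step of its class?

Sulfur S8 in `CC[S:8]([CH2:5][CH3:4])=[N:9]C(=O)CC#N` carries two ethyl groups and is drawn double-bonded to N9. The reacting ethyl group is joined to S8 through its methylene carbon C5, and its methyl carbon C4 bears H4. N9 carries an acyl group: a carbonyl carbon bonded to a methylene that bears the cyano group.

As drawn, from left to right, this step is a syn elimination of a sulfilimine over five centres, the nitrogen taking the beta hydrogen, giving an alkene and a sulfenamide.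

The right side holds two molecules. One is ethene, `[CH2:4]=[CH2:5]`, built from C4 and C5. The other is the sulfenamide `CC[S:8][NH:9]C(=O)CC#N`, in which S8 bears the second ethyl group and a single bond to N9, and N9 bears the former H4 and the acyl group. H4 passes from C4 to N9: H4-C4 breaks and H4-N9 forms. C5-S8 breaks as well. C4-C5 rises to a double bond, and C4 and C5 each carry two hydrogens in ethene. S8 has three bonded partners on the left and two on the right; N9 has two on the left and three on the right.

The comparison is of electronic energies in the gas phase; the two levels differ in how the energy is computed, not in the structures: the geometries are those of B3LYP-D3(BJ)/def2-SVP; reaction energies are differences between the separate, relaxed molecules of the two sides.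

From M06-2X/def2-TZVP to ωB97M-V/def2-TZVP this step's reaction energy goes from 4.2 kcal/mol to 5.1 kcal/mol: a shift of +0.9 kcal/mol.

Over 95 counted steps of this class, shifts run from +0.6 kcal/mol to +1.4 kcal/mol in eight cases of ten, with a median of +1.0 kcal/mol; this step is among those counted and lies inside that span.

For a further step of this class, the reaction energy at ωB97M-V/def2-TZVP is estimated as the one at M06-2X/def2-TZVP plus 1.0 kcal/mol, allowing 0.4 kcal/mol, that span's farthest reach from its median; what the margin covers is the shift's spread among the counted steps, not the error of either level.

For this step the rule yields 4.2 kcal/mol plus 1.0 kcal/mol, that is 5.2 kcal/mol, against 5.1 kcal/mol at ωB97M-V/def2-TZVP; the difference, 0.1 kcal/mol, is inside the margin; taken over unchanged, the value at M06-2X/def2-TZVP would lie 0.9 kcal/mol from the one at ωB97M-V/def2-TZVP.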